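Notes to self: start at the reactant end of the path, where no bond has started to change: `CC(=O)/[CH:7]=[CH:6]/[CH2:3][SiH2:9]C>>CC(=O)[C@@H:7]([SiH2:9]C)[CH:6]=[CH2:3]`. The step drawn here, read from left to right, is a 1,3-silyl shift of an allylsilane.

Left side: the chain runs from the acetyl group through C7 and C6 to C3, and silicon, Si9, hangs on C3. C3 is a methylene carbon, with two hydrogens, C6 and Si9 as its four neighbours. C6 and C7 carry one hydrogen each and share the double bond, which is drawn trans: C3 on one end, the acetyl group on the other. Si9 carries two hydrogens and a methyl group besides C3. So this is an allylsilane whose double bond ends in a ketone: the carbonyl carbon sits directly on C7, the other end of the allyl unit as seen from silicon.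

Right side: Si9, still with its methyl group and two hydrogens, now sits on C7. Read the changes off the labels. Si9-C7 forms, and Si9-C3 breaks. One bond forms, one breaks, and both belong to the same silicon. Along the carbon chain, C3-C6 rises to a double bond and C6-C7 drops to a single bond. C3 and C6 are now a vinyl group, with C3 as its methylene end. C7 now has four different neighbours: a hydrogen, Si9, C6 and the carbonyl carbon of the acetyl group. That makes C7 a stereocentre in the product, drawn with one definite configuration. The acetyl group stays on C7 on both sides of the arrow, and its carbon-oxygen double bond is drawn alike on both sides.

What stands at the reacting atoms, then: the carbon that parts with silicon, C3, bears two hydrogens; the carbon that takes silicon up, C7, bears a hydrogen and the acetyl group; the middle carbon, C6, bears one hydrogen. The migrating silicon bears its methyl group and two hydrogens. The transition state between the two ends is s-cis: the carbonyl group on C7 has its oxygen on the same side of its bond to C7 as the double bond C6-C7.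

At B3LYP-D3(BJ)/def2-SVP in the gas phase: electronic energies, counted from the minimum at the reactant end of the path; a bond's progress is the share made of its change in Wiberg bond order between the path's two ends. The barrier comes to 41.6 kcal/mol, the reaction energy to +2.6 kcal/mol. The saddle point in numbers: Si9-C7 2.39 Å (bond order 0.22) and Si9-C3 2.44 Å (bond order 0.21). There the two forming and breaking bonds have come 52% of their way on the mean; in its class, 181 steps computed alike, the median is 51% and eight of ten lie between 49% and 53%: this step lies at the upper edge of that span, within a point of its end. Up to a reaction energy of +4.2 kcal/mol, their median, these steps make up the less uphill half, with saddle points at a median of 51%; the other half at 53%: in this class the bonds have come less far at the saddle points of the less uphill steps; this step is of the less uphill half. The 167 classes computed alike, cut in three by their median reaction energies: in the most downhill third (-107.9 kcal/mol to -35.0 kcal/mol) the classes' saddle points lie at a median of 26%, in the middle third at 39%, in the third at the uphill end (-7.8 kcal/mol to +38.4 kcal/mol) at 51%; this step's class, at +4.2 kcal/mol, is of the last third; for related steps textbooks know this direction, the more downhill the earlier the saddle point, as the Hammond postulate. In 0 of every 100 steps of this step's class the bond that stands in Si9-C7's place is further along at the saddle point than the one in Si9-C3's, in 98 the other way round; in 2 the two are level or no call can be made; in this step Si9-C3 is the further along. On a next step of this step's class allow for 2 points to either side of the class's median: eight of ten or more of its steps lie within that; less far the less uphill that next step is.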